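The question is which bonds change in the step `CO[C@@H]1[C@@H](C=O)[C@H:1]2[CH:2]=[N:3][C@:7]1(C)[N:8]=[N:9]2>>CO[C@@H]1[C@@H](C=O)[CH:1]=[CH:2][N:3]=[C:7]1C.[N:9]#[N:8]` and what sits at the atoms that react. In `CO[C@@H]1[C@@H](C=O)[C@H:1]2[CH:2]=[N:3][C@:7]1(C)[N:8]=[N:9]2`, bridgehead C7 carries a methyl group and is bonded to N3, N8 and the ring carbon that bears the methoxy group, while bridgehead C1 carries a hydrogen and is bonded to C2, N9 and the ring carbon that bears the formyl group. Three bridges of two atoms each join C1 and C7: C2 and N3, joined by a double bond; N8 and N9, also joined by a double bond; and the two saturated carbons with the methoxy and formyl groups. The step drawn here, read from left to right, is a retro-Diels-Alder loss of dinitrogen from the bicyclic adduct of an azine and an alkene. Two bonds break: C7-N8 and N9-C1. N8 and N9 leave as `[N:9]#[N:8]`, and N8-N9 rises to a triple bond. What remains is the six-membered ring of `CO[C@H]1[C:7](C)=[N:3][CH:2]=[CH:1][C@@H]1C=O`. In this ring C1-C2 rises to a double bond, C2-N3 drops to a single bond and C7-N3 rises to a double bond. C1 now bears its hydrogen on a carbon-carbon double bond, and C7 bears its methyl group on a carbon-nitrogen double bond. Counted from the reactant at its lowest located minimum: electronic energies, gas phase, geometries from B3LYP-D3(BJ)/def2-SVP throughout. Between B3LYP-D3(BJ)/def2-SVP and B3LYP-D3(BJ)/def2-TZVP this step's barrier moves by -1.0 kcal/mol: from 5.8 kcal/mol to 4.8 kcal/mol. That move has a median of -1.3 kcal/mol in its class (376 steps computed alike) and runs from -1.5 kcal/mol to -1.1 kcal/mol in eight of ten: this step lies over the upper end of that span. The barrier at B3LYP-D3(BJ)/def2-SVP with the class's median added came within 0.2 kcal/mol of the barrier at B3LYP-D3(BJ)/def2-TZVP in eight of ten or more of these steps: allow for as much on a next step of the class. With nothing added this step's barriers at B3LYP-D3(BJ)/def2-SVP and at B3LYP-D3(BJ)/def2-TZVP lie 1.0 kcal/mol apart; with the median added the sum reads 4.5 kcal/mol and misses by 0.3 kcal/mol: outside the allowance. This step does not belong to the 376 steps counted.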